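`Cl[C:5]([CH:8]=[CH2:3])=[CH2:7].COC(=O)[CH:9]=[CH2:6]`

The one position that varies is C5, and four groups are tried there: chloro in `C=CC(=C)Cl`, fluoro in `C=CC(=C)F`, ethyl in `C=CC(=C)CC` and methyl in `C=CC(=C)C`. Each of these dienes meets the same ester, `C=CC(=O)OC`.

What has to be known before any energy is asked for? Which bonds change, and where the group stands relative to them. The chloro case can be read for all four, as the labels are shared: `Cl[C:5]([CH:8]=[CH2:3])=[CH2:7].COC(=O)[CH:9]=[CH2:6]>>COC(=O)[C@@H:9]1[CH2:3][CH:8]=[C:5](Cl)[CH2:7][CH2:6]1`. Two bonds form, C3-C9 and C7-C6, and the reacting atoms make a ring of six atoms at the transition state. C8-C5 rises to a double bond, while C3-C8, C5-C7 and C9-C6 drop to single bonds. The product, `COC(=O)[C@@H:9]1[CH2:3][CH:8]=[C:5](Cl)[CH2:7][CH2:6]1`, is a six-membered ring with its double bond between C8 and C5 and the ester group on C9.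

Now the group itself. It sits on C5, an inner carbon of the diene, and C5 receives neither of the new bonds. Its neighbour C7 bonds to C6, and C3, two bonds along from C5, bonds to C9. As drawn, the members fall into two pairs: chloro and fluoro put a halogen atom on C5, while ethyl and methyl put a carbon there.

That leaves the open questions. How high is each barrier? Does the kind of atom on C5 matter to that height? Does a group that touches neither new bond reach those bonds at all? Nothing can be answered before the terms are fixed. What follows is electronic energy at ωB97M-V/def2-TZVP on geometries from B3LYP-D3(BJ)/def2-SVP in the gas phase wherever nothing else is named, with each barrier counted from the separated molecules. Each member's transition state is the exo one; the endo paths are not compared here.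

Start with the halogen pair: the barrier in electronic energy above the separated molecules at ωB97M-V/def2-TZVP//B3LYP-D3(BJ)/def2-SVP in the gas phase for the fluoro member, 17.8 kcal/mol, is higher than that for the chloro member, 16.7 kcal/mol. Do the two carbon groups stand apart from each other? In the calculation, the barrier in electronic energy above the separated molecules at ωB97M-V/def2-TZVP//B3LYP-D3(BJ)/def2-SVP in the gas phase for the ethyl member, 17.4 kcal/mol, and that for the methyl member, 17.9 kcal/mol, are about the same. How much room do the four leave between them? They span a range of 1.2 kcal/mol between the lowest and the highest value of the barrier in electronic energy above the separated molecules at ωB97M-V/def2-TZVP//B3LYP-D3(BJ)/def2-SVP in the gas phase in the series.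

Four barriers alone say nothing on what goes with them, so each further quantity has to be examined on its own. Take the energy of the whole reaction, from the two molecules to the ring. In rising order of the reaction energy in electronic energy between the separate, relaxed molecules of the two sides at ωB97M-V/def2-TZVP//B3LYP-D3(BJ)/def2-SVP in the gas phase: the chloro member, -48.2 kcal/mol; the fluoro member, -47.1 kcal/mol, and the ethyl member, -47.0 kcal/mol, and the methyl member, -46.9 kcal/mol, about the same.

Next come the bonds themselves, and for those the measure has to be defined. The charges are IAO charges and the bond orders are of Wiberg's kind, in the IAO basis, at B3LYP-D3(BJ)/def2-SVP. How far along is the system at its saddle point? The transition state is early in all four members. Which of the two new bonds has come further? C3-C9 has made 26% of its change in bond order at the transition state of the chloro member, and C7-C6 has made 44% of its change in bond order. At the transition state of the chloro member, C3-C9 is less advanced than C7-C6. Does the fluoro group alter that picture? C3-C9 has made 27% of its change in bond order at the transition state of the fluoro member, and C7-C6 has made 44% of its change in bond order. And the carbon groups? C3-C9 has made 27% of its change in bond order at the transition state of the ethyl member, and C7-C6 has made 43% of its change in bond order. For the remaining group, C3-C9 has made 26% of its change in bond order at the transition state of the methyl member, and C7-C6 has made 44% of its change in bond order.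

A bond order is one measure; a distance is another. What separates the two carbons of the new bond nearest the group? The optimised structures place C7-C6 at 2.09 Å at the transition state of the chloro member and C7-C6 at 2.09 Å at the transition state of the fluoro member. The carbon groups give C7-C6 at 2.11 Å at the transition state of the ethyl member and C7-C6 at 2.10 Å at the transition state of the methyl member.

The next atom to ask about is C7, the direct neighbour of C5. What charge does it carry at the transition state? In rising order of the charge on C7 at the transition state: the fluoro member, -0.29 e; the chloro member, -0.26 e, and the ethyl member, -0.26 e, and the methyl member, -0.25 e, about the same.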